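`C[N-:9][N+:5]#[C:6]C(F)(F)F.N#C[C:7](C#N)=[CH2:3]`

Two bonds have to be made: C6-C7 forms and N9-C3 forms. In the same step, C6-N5 drops to a double bond and C7-C3 drops to a single bond. Nothing leaves: every atom of the two reactants is still there in the product.

The first reactant is `C[N-:9][N+:5]#[C:6]C(F)(F)F`. Its three reacting atoms make a short open chain, N9, N5 and C6. N9 carries a methyl group and a formal negative charge. N5 stands in the middle with a formal positive charge, joined to N9 by a single bond and to C6 by a triple bond. C6 carries the trifluoromethyl group.

The second reactant is `N#C[C:7](C#N)=[CH2:3]`. Its double bond joins C3, a methylene end with two hydrogens, to C7, which carries two cyano groups and no hydrogen.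

Put the two molecules side by side and the pairing is plain from the product: C6 goes to C7, and N9 goes to C3. The carbon with the trifluoromethyl group thus ends up bonded to the carbon with both cyano groups, and the nitrogen with the methyl group ends up bonded to the methylene carbon. At the transition state the reacting atoms form a ring of five atoms.

The product is `C[N:9]1[N:5]=[C:6](C(F)(F)F)[C:7](C#N)(C#N)[CH2:3]1`, a five-membered ring with its two nitrogens side by side and no formal charges. Going round it, N9 keeps its methyl group and N5 has a double bond to C6. C6 holds the trifluoromethyl group outside the ring. C7 holds both cyano groups and is now bonded to four carbons. C3 is still a methylene group, now sitting between C7 and N9.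

A card of this reaction's class is counted over 33 reactions that we have computed ourselves, each with a path that joins its two ends; each is, as drawn, a 1,3-dipolar cycloaddition of a nitrile imine to an alkene; all of them are computed here along the path that bonds the substituted carbon of the alkene to the carbon end of the dipole, and pair a nitrile imine with a 1,1-disubstituted alkene, allene, a doubly activated cyclic alkene or a doubly activated open-chain alkene. At ωB97M-V/def2-TZVP//B3LYP-D3(BJ)/def2-SVP in the gas phase, all energies are electronic; a barrier counts from the separated molecules. The card's barriers have a median of 7.8 kcal/mol; eight of ten lie between 3.4 kcal/mol and 11.7 kcal/mol. The card's test on itself: each member is left out in turn and given the median of the others; the mean absolute error is 3.2 kcal/mol, and 39% of the estimates lie within two kcal/mol. Left out in its turn, this reaction is given 8.0 kcal/mol. Computed for this reaction itself, the barrier is 3.4 kcal/mol. Against the card's middle eight tenths this barrier lies at the span's lower edge. The estimate is 4.6 kcal/mol too high; this miss is larger than the card's mean error, 3.2 kcal/mol. At the saddle point, C6-C7: between 2.29 Å and 2.45 Å in eight of ten of the card's reactions, 2.34 Å by the card's estimate, 2.46 Å in the calculation; N9-C3: between 2.18 Å and 2.43 Å in eight of ten of the card's reactions, 2.36 Å by the card's estimate, 2.16 Å in the calculation. The saddle point is early, judged by how far the bond changes have come.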